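Can you take me through what this azide and this alkyne do to each other, atom by atom?

Gladly, and we begin with the groups on the drawing of the whole reaction: `C=CC[N:5]=[N+:2]=[N-:3].c1coc([C:6]#[CH:9])n1>>C=CC[n:5]1[n:2][n:3][c:6](-c2ncco2)[cH:9]1`.

As drawn, from left to right, this step is a 1,3-dipolar cycloaddition of an azide to an alkyne.

The azide carries an allyl group on N5, attached through its methylene carbon. Its chain reads N5, N2, N3, with a formal positive charge on N2 and a formal negative charge on N3. In the alkyne, C6 bears an oxazole ring, attached at the ring carbon that stands between the ring oxygen and the ring nitrogen, and C9 is the terminal carbon, with one hydrogen. Two bonds form: N5-C9 joins the allyl-bearing nitrogen to the hydrogen-bearing carbon, and N3-C6 joins the negatively charged end nitrogen to the oxazole-bearing carbon. N5-N2 and N2-N3, both double as drawn in the azide, and C9-C6, triple as drawn in the alkyne, stand as ring bonds in the product, a triazole with the ring atoms N5, N2, N3, C6 and C9. The product is drawn with no formal charges.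

Barriers are told in electronic energy, at B3LYP-D3(BJ)/def2-SVP; the geometries are those optimised in the gas phase, and a solvent model enters by single-point energies on them; every barrier is taken from the separated molecules.

In the gas phase this step's barrier is 13.0 kcal/mol; in a conductor-like polarizable continuum model of acetonitrile it is 13.6 kcal/mol; that makes a shift of +0.6 kcal/mol.

Taking the 486 counted steps of the class together, the median shift of the barrier is +2.0 kcal/mol; eight of ten lie between +1.0 kcal/mol and +3.1 kcal/mol; this step is one of the counted; it lies below that span.

With a further step of the class in view, the class's rule gives that step's barrier in the conductor-like model of acetonitrile as the one in the gas phase plus 2.0 kcal/mol, plus or minus 1.1 kcal/mol, the farthest that the span runs from its median; such a margin leaves the continuum model's own error aside; with 1.1 kcal/mol of margin on 2.0 kcal/mol, eight cases of ten share the sign of the shift, while its size runs from +1.0 kcal/mol to +3.1 kcal/mol.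

For the step at hand, 13.0 kcal/mol plus 2.0 kcal/mol gives 15.0 kcal/mol, and the calculation in the conductor-like model of acetonitrile has 13.6 kcal/mol; the two lie 1.4 kcal/mol apart, outside the margin; had nothing been added, only 0.6 kcal/mol would lie between the two: this step is served better without the rule.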